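`N[CH2:3][N:6]=[CH2:1]`

An amino group sits on C3 of the imine `N[CH2:3][N:6]=[CH2:1]`, and C3 also bears two hydrogens, H3 among them; N6 links C3 to C1, a methylene end that holds H1. The step as drawn is `N[CH2:3][N:6]=[CH2:1]>>N[CH:3]=[N+:6]=[CH-:1].[H][H]`. Sorted by what happens to the bonds, this step stands with steps that start from one molecule, from two public data sets, recomputed at one level, in which likewise a hydrogen-hydrogen bond forms, two carbon-hydrogen bonds break and a carbon-nitrogen single bond becomes a double bond. The sorting looks at the changing bonds and at which of them share an atom, at nothing beyond in the molecule; the members hold up to 7 non-hydrogen atoms. The reactant is a neutral open chain of four non-hydrogen atoms: the amino nitrogen, C3, N6 and C1. C3 is joined to N6 by a single bond, and N6 is joined to C1 by a double bond. The two reacting carbons flank N6, and each gives up one hydrogen: C3-H3 breaks and C1-H1 breaks. The new bond H1-H3 forms between these two departing atoms, and the second product is the hydrogen molecule `[H][H]`. C3-N6 rises to a double bond. New in `N[CH:3]=[N+:6]=[CH-:1]` is a pair of double bonds that meet at N6, which now bears a formal positive charge. C1 now bears a formal negative charge and one hydrogen, and C3 bears the amino group and one hydrogen. The two barriers told here count from the minimum at the reactant end of the path; in this class one molecule passes through the saddle point; all at B3LYP-D3(BJ)/def2-SVP in the gas phase, the geometries and harmonic frequencies too. A barrier with zero-point energy is the electronic barrier plus the change in the energy that vibrations retain at absolute zero. For this step the calculation gives 62.4 kcal/mol in electronic energy and 56.7 kcal/mol with zero-point energy: its correction is -5.7 kcal/mol. 40 steps of the class are counted: their median correction is -6.0 kcal/mol, and four of five run from -6.4 kcal/mol to -5.3 kcal/mol; this step's correction lies inside that range. Taking 6.0 kcal/mol off the electronic barrier of each of these steps gave the one with zero-point energy to within 0.7 kcal/mol in at least four cases in five: the margin to keep. Tried on this step: 62.4 kcal/mol with 6.0 kcal/mol taken off comes to 56.4 kcal/mol; the calculation gives 56.7 kcal/mol: 0.3 kcal/mol off, inside the margin. B3LYP-D3(BJ)/def2-SVP puts this step's electronic barrier too low: on the same geometries ωB97M-V/def2-TZVP gives 70.9 kcal/mol.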